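Draw the two reactions side by side and one thing differs. The dipole is the same in both: `CCC[C:1]#[N+:8][S-:3]`, a nitrile sulfide with a propyl chain on C1, N8 next to that carbon, and S3 on the other side of N8. It meets a terminal alkene, `[CH2:2]=[CH:9]C1CC1` in the cyclopropyl member and `[CH2:2]=[CH:9]C(=O)NC` in the methylcarbamoyl member. In each alkene the bare methylene end is C2 and the substituted carbon is C9. Two new bonds are drawn: C1-C2 forms and S3-C9 forms. C2-C9 drops to a single bond, and C1-N8 drops from a triple to a double bond. The product has a five-membered ring holding one sulfur and one nitrogen.

The group that varies sits directly on C9, an atom that gains a bond. In the cyclopropyl member, C9 carries a carbon of a three-membered ring. In the methylcarbamoyl member, C9 carries a carbonyl carbon, with the nitrogen and its methyl group attached to that carbonyl carbon.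

What should such a swap do to the barrier? The forecaster reasoned that the filled orbital of the dipole should feed into the empty orbital of the alkene. It expected the reaction to go faster as the alkene became poorer in electrons. The forecaster argued that a cyclopropyl group would do little to lower that empty orbital. The amide carbonyl should pull density from the alkene and lower its empty orbital. The forecaster concluded that the methylcarbamoyl alkene would react through the lower barrier. It reasoned that the nitrogen lone pair should damp the pull of the carbonyl, and it expected that damping to limit the gap.

Barriers are counted from the separated molecules; unless something else is named they are given in electronic energy, in the gas phase, at ωB97M-V/def2-TZVP//B3LYP-D3(BJ)/def2-SVP. Concerning direction, the blind forecast that the methylcarbamoyl member would have the lower barrier holds: the barrier in electronic energy above the separated molecules at ωB97M-V/def2-TZVP//B3LYP-D3(BJ)/def2-SVP in the gas phase for the methylcarbamoyl member, 4.8 kcal/mol, is lower than that for the cyclopropyl member, 9.7 kcal/mol. The blind forecast of 3.0 kcal/mol for the gap by which the methylcarbamoyl member would lie below the other, both barriers taken in electronic energy above the separated molecules at ωB97M-V/def2-TZVP//B3LYP-D3(BJ)/def2-SVP in the gas phase, came out 1.9 kcal/mol too small, which counts as a hit. In the calculation, the barrier in electronic energy above the separated molecules at ωB97M-V/def2-TZVP//B3LYP-D3(BJ)/def2-SVP in the gas phase of the methylcarbamoyl member lies 4.9 kcal/mol below that of the cyclopropyl member.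

The next thing to look at is each transition state, starting with the two new bonds, C1-C2 and S3-C9. The bond orders are of Wiberg's kind, in the IAO basis, at B3LYP-D3(BJ)/def2-SVP. The two members are about the same in the mean share of their change in bond order that the two forming bonds have made, the share of its change in bond order that C1-C2 has made, the share of its change in bond order that S3-C9 has made and the synchronicity, all at the transition state. On the position along the path, the transition state is early in both members.

The step ends at the ring products `CCCC1=NS[C@@H](C2CC2)C1` and `CCCC1=NS[C@@H](C(=O)NC)C1`. For these, the reaction energy in electronic energy between the separate, relaxed molecules of the two sides at ωB97M-V/def2-TZVP//B3LYP-D3(BJ)/def2-SVP in the gas phase for the methylcarbamoyl member, -52.8 kcal/mol, is lower than that for the cyclopropyl member, -50.3 kcal/mol. Finally, the barrier in electronic energy above the separated molecules at B3LYP-D3(BJ)/def2-SVP in the gas phase for the cyclopropyl member, 4.2 kcal/mol, is higher than that for the methylcarbamoyl member, -1.3 kcal/mol.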